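Four of the six labelled carbons in `O=c1o[cH:9][cH:4][c:6](-c2ccccc2)[cH:8]1.OC[C:5]#[CH:1]>>O=C1O[C@H:9]2[CH:4]=[C:6](c3ccccc3)[C@@H:8]1[CH:1]=[C:5]2CO` carry hydrogen alone, and the other two carry the substituents: a phenyl group on C6 and a hydroxymethyl group on C5. The first reactant, `O=c1cc(-c2ccccc2)cco1`, is a six-membered ring of five carbons and one oxygen, with a carbonyl group in the ring. The second, `C#CCO`, is a three-carbon alcohol with a terminal triple bond. As drawn, from left to right, this step is a Diels-Alder reaction of a 2-pyrone with an alkyne.

In `O=c1o[cH:9][cH:4][c:6](-c2ccccc2)[cH:8]1` the ring oxygen sits on C9, and the carbonyl carbon, which bears no label, sits on C8. Going round the ring from C9, the way runs through C4 and C6 to C8, so C9 and C8 are the two ends of the diene, and these are the ring atoms that take up new bonds. The phenyl group on C6 stands next to C8, while C4, next to C9, carries hydrogen. In `OC[C:5]#[CH:1]`, C1 is the terminal carbon with its hydrogen, and C5 is the inner alkyne carbon, joined to the methylene carbon of the hydroxymethyl group.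

Two bonds form: C8-C1 and C9-C5. The drawing thus pairs the ends in one particular way: C1 joins the carbon that stands next to the carbonyl carbon and to the phenyl-bearing C6, and C5, with its hydroxymethyl group, joins the carbon that holds the ring oxygen. No bond breaks. Four bonds change order in the drawing: C6-C4 rises to a double bond, C8-C6 and C4-C9 each drop to a single bond, and C1-C5 drops from triple to double.

The product, `O=C1O[C@H:9]2[CH:4]=[C:6](c3ccccc3)[C@@H:8]1[CH:1]=[C:5]2CO`, is bicyclic. A new six-membered carbon ring runs through C9, C4, C6, C8, C1 and C5, and the ester link of the former ring spans it from C8 to C9, with the carbonyl carbon still bound to C8 and the oxygen still bound to C9. C8 and C9 each end up with four single bonds, one of them to hydrogen, and both are drawn with a defined configuration. The phenyl group stays on C6, now a carbon of the double bond to C4. The hydroxymethyl group stays on C5, now a carbon of the double bond to C1.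

Counted from the complex of the two partners, the energies are electronic, at B3LYP-D3(BJ)/def2-SVP in the gas phase; how far a bond has come is measured by the share made of its change in Wiberg bond order from end to end of the path. 28.3 kcal/mol up to the saddle point, -28.4 kcal/mol from end to end of the path. At the saddle point C8-C1 measures 2.20 Å (bond order 0.35) and C9-C5 measures 2.25 Å (bond order 0.31). At the saddle point the two forming bonds have come 34% of their way on the mean; its class, 234 steps computed alike, has a median of 33%, with eight of ten from 31% to 35%: this step lies at the upper edge of that span, within a point of its end. Up to a reaction energy of -32.0 kcal/mol, their median, these steps make up the more downhill half, with saddle points at a median of 32%; the other half at 34%: in this class the bonds have come less far at the saddle points of the more downhill steps; this step is of the less downhill half. Beside two other classes computed alike, from the most downhill on, each with its median reaction energy and the median of how far the bonds have come at its saddle points: 44 steps of the kind an uncatalysed four-centre hydrosilylation of a carbonyl group: -36.5 kcal/mol, 42%; this step's own class, 234 steps: -32.0 kcal/mol, 33%; 210 steps of the kind an electrocyclic ring opening of a cyclobutene: -9.5 kcal/mol, 45%. A next step of this step's class has 2 points to allow for around the class's median: eight of ten or more of its steps keep within that; less far the more downhill that next step is.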